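At the reactant end of the path stands `CC(C)[C@@H:5]([CH2:9][CH:6]=[CH2:7])[CH:3]=[CH2:8]`. C5 carries an isopropyl group, a vinyl group made of C3 and C8, and an allyl group made of C9, C6 and C7. The two double bonds, C3-C8 and C7-C6, both end in a methylene carbon, and C5 and C9 link them through a single bond.

The product is `CC(C)/[CH:5]=[CH:3]/[CH2:8][CH2:7][CH:6]=[CH2:9]`. Comparing the two drawings gives the list of changes. C7-C8 forms between the two methylene ends. C9-C5 breaks. C5-C3 rises to a double bond, and so does C6-C9. C3-C8 drops to a single bond, and so does C7-C6. The six atoms C5, C3, C8, C7, C6 and C9 make up a ring of six in the transition state, and the calculation finds this ring in a boat shape.

Four questions are open. Where do the atoms stand at the start of the stretch in which the bonds change? Where in that stretch does the transition state lie? How high is it? And does the whole change run in one go, or with a pause between?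

Two conventions come in here. For the energies, what follows is electronic energy at B3LYP-D3(BJ)/def2-SVP in the gas phase wherever nothing else is named, with each barrier counted from the minimum at the reactant end of the path. For the bonds, the bond orders are of Wiberg's kind, in the IAO basis.

The start of the stretch comes up now, and the things to look at are the gap between the two methylene ends and the link between C5 and C9. The calculation gives the following: 2% into the stretch of the path in which the bonds change, the electronic energy at B3LYP-D3(BJ)/def2-SVP in the gas phase stands at 18.0 kcal/mol above the minimum at the reactant end of the path; C7-C8 is 2.71 Å long (bond order 0.03), C9-C5 is 1.70 Å long (0.89).

Next comes the place of the saddle point. According to the calculation, the transition state lies at 51% of the stretch of the path in which the bonds change. By the bonds themselves, judged by how far the bond changes have come, the transition state is central.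

How do the two sigma bonds compare at that place? The calculation finds that at the transition state, C9-C5 is further along than C7-C8. Each bond also has its own midpoint on the path: C9-C5 reaches half of its change at 44% of the stretch of the path in which the bonds change, and C7-C8 reaches half of its change at 59% of that stretch.

Is there any pause on the way? The calculation finds that along the path the bonds change in one stage.

How high is the top? The path itself has a 38.6 kcal/mol barrier in electronic energy above the minimum at the reactant end of the path at B3LYP-D3(BJ)/def2-SVP in the gas phase. A single-point energy on the same geometries yields a 46.5 kcal/mol barrier in electronic energy above the minimum at the reactant end of the path at ωB97M-V/def2-TZVP//B3LYP-D3(BJ)/def2-SVP in the gas phase.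

Beyond the top, the same two distances are worth another look, now on the product side. There the calculation finds that 76% into the stretch of the path in which the bonds change, the electronic energy at B3LYP-D3(BJ)/def2-SVP in the gas phase stands at 30.6 kcal/mol above the minimum at the reactant end of the path; C7-C8 is 1.96 Å long (bond order 0.73), C9-C5 is 2.48 Å long (0.12).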